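`CC/[CH:6]=[CH:7]/[O:2][CH2:5][CH:4]=[CH2:3]`

An ethyl group stands on C6 of the reactant, and C6 is joined by a double bond to C7, which carries one hydrogen and the ether oxygen O2. This double bond is drawn trans, with the ethyl group and O2 on opposite sides. O2 links C7 to the methylene carbon C5. C5 is bonded to the methine carbon C4, and C4 is joined by a double bond to the terminal methylene carbon C3. The molecule is thus an allyl vinyl ether with an ethyl group at the vinyl terminus, and it has no stereocentre. The step converts this ether into an aldehyde: `CC/[CH:6]=[CH:7]/[O:2][CH2:5][CH:4]=[CH2:3]>>CC[C@@H:6]([CH2:3][CH:4]=[CH2:5])[CH:7]=[O:2]`. Reactant and product are isomers, so no atom enters or leaves. Comparing the two drawings, C6 and C3 are the atoms that become bonded, while O2 parts from the allyl unit. In the product, C7 is the carbon of the aldehyde group and O2 is its carbonyl oxygen. C6 now carries four different substituents: a hydrogen, the ethyl group, the aldehyde group and a chain running through C3 to C4 and C5. That chain ends in a terminal double bond, so the terminal methylene carbon of the product is C5, whereas in the reactant it was C3. C6 is therefore a stereocentre in the product as drawn. The ethyl group stays on C6, and none of its bonds takes part in the change. One carbon-carbon bond forms and one carbon-oxygen bond breaks. In the calculation the transition state is a boat, and its reacting atoms form a ring of six atoms. No structure was relaxed in a solvent: each number there rests on single points at the gas-phase geometries and is set against the gas phase; energies are electronic, at B3LYP-D3(BJ)/def2-SVP, the barrier counted from the minimum at the reactant end of the path; 0.5 kcal/mol or less counts as about the same. The calculation gives this step a barrier of 30.3 kcal/mol in the gas phase. The conductor-like model lowers the barrier by 1.5 kcal/mol in acetonitrile and lowers it by 0.8 kcal/mol in toluene. SMD lowers the barrier by 1.2 kcal/mol in acetonitrile and lowers it by 0.7 kcal/mol in toluene. Which of the two continuum models is used, the conductor-like one or SMD, moves the barrier by no more than 0.5 kcal/mol for either solvent. Charges are IAO charges. The labelled atoms are, as drawn, O2, C3, C4, C5, C6 and C7, the atoms of the reacting chain: at them C6-C3 forms, O2-C5 breaks, C7-O2 rises to a double bond, C5-C4 rises to a double bond, C6-C7 drops to a single bond and C4-C3 drops to a single bond. Signs aside, the labelled atoms bear 0.18 e more charge at the transition state than at the reactant end of the path. Take 100 steps computed alike whose labelled atoms bear over 0.10 e more charge, signs aside, at the transition state: acetonitrile in the conductor-like model lowers the barrier in 64 of them, leaves it about the same in 21 and raises it in 15; this step is among the 64 with the lower barrier; in SMD acetonitrile lowers this step's barrier.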